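How far along its path does the saddle point of this step lie, `C[O:9][C:8][CH2:2]c1ccc(C#N)cc1>>C[O:9]/[CH:8]=[CH:2]\c1ccc(C#N)cc1`, and does the step go with others of its class?

Let us begin with the bonds that have to be made and broken: H2-C8 forms, H2-C2 breaks, and C2-C8 rises to a double bond. The step drawn here, read from left to right, is a 1,2-shift of hydrogen in a singlet carbene.

Now take the molecules one at a time. The reactant, `C[O:9][C:8][CH2:2]c1ccc(C#N)cc1`, has its carbene centre at C8. That carbon carries two groups and no hydrogen: O9 of the methoxy group on one side and C2 on the other. C2 is a methylene carbon. It holds H2, a second hydrogen that bears no label, and a benzene ring. That ring has a cyano group in the para position, counted from the ring carbon bonded to C2.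

The product, `C[O:9]/[CH:8]=[CH:2]\c1ccc(C#N)cc1`, is an alkene. C2 and C8 are joined by a double bond. C8 now holds the former H2 and O9, and C2 holds the benzene ring and the unnamed hydrogen. The methyl group on O9, the ring and the cyano group are drawn alike on both sides. In the drawing, O9-C8 is a single bond on both sides as well.

Put in words, H2 moves across from C2 to the neighbouring C8, and the pair of carbons ends up doubly bonded. Each carbon of that pair bears one group other than hydrogen: the methoxy group on C8, the carbon that receives H2, and the cyanophenyl group on C2, the carbon that gives H2 up.

To place the saddle point on the path, the bonds to follow are H2-C8 and H2-C2. They share H2. As drawn, H2-C8 is absent from the reactant and H2-C2 is absent from the product. The question for the path is where between these two ends the saddle point stands.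

A bond's progress is the share made of its change in Wiberg bond order from end to end of the path; the energies, electronic, in the gas phase, at B3LYP-D3(BJ)/def2-SVP, count from the minimum at the reactant end of the path. The barrier comes to 23.3 kcal/mol, the reaction energy to -51.1 kcal/mol. The saddle point in numbers: H2-C8 1.33 Å (bond order 0.44) and H2-C2 1.33 Å (bond order 0.47). The 74 steps of its class, computed alike, have a median of 48% for how far the two forming and breaking bonds have come at the saddle point, and eight of ten lie between 38% and 52%; here it is 48% on the mean: this step lies inside that span. These steps split at their median reaction energy, -53.6 kcal/mol: the more downhill half has its saddle points at a median of 44%, the other half at 51%: in this class the bonds have come less far at the saddle points of the more downhill steps; this step is of the less downhill half. Over 116 classes computed alike the classes' saddle points lie at a median of 27% in the most downhill third of the classes, by their median reaction energies (-107.7 kcal/mol to -31.9 kcal/mol), of 40% in the middle third and of 51% in the third at the uphill end (-6.0 kcal/mol to +37.8 kcal/mol); this step's class, at -53.6 kcal/mol, stands in the first third; for related steps textbooks know this direction, the more downhill the earlier the saddle point, as the Hammond postulate. In this step's class the bonds have come within 10 points of the class's median in eight of ten or more of the steps: so much to allow for on a next step of the class; less far the more downhill that next step is.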